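`CC/[CH:2]=[N+:8](/C)[O-:7].C/[CH:5]=[CH:4]\C(F)(F)F`

Let us draw the ring of five atoms in which the bonds change: C2, N8, O7, C4 and C5, in that order, with C5 joined back to C2. We write the step out with those labels on the atoms: `CC/[CH:2]=[N+:8](/C)[O-:7].C/[CH:5]=[CH:4]\C(F)(F)F>>CC[C@@H:2]1[N:8](C)[O:7][C@@H:4](C(F)(F)F)[C@H:5]1C`. The step drawn here, read from left to right, is a 1,3-dipolar cycloaddition of a nitrone to an alkene.

On the left we have two molecules. In `CC/[CH:2]=[N+:8](/C)[O-:7]`, C2 carries an ethyl group and one hydrogen and stands in a double bond to N8. N8 carries a methyl group and O7, with a formal positive charge on N8 and a formal negative charge on O7. In `C/[CH:5]=[CH:4]\C(F)(F)F`, C5 carries a methyl group, C4 carries the trifluoromethyl group, and a double bond joins the two. On the right, in `CC[C@H]1[C@H](C)[C@H](C(F)(F)F)ON1C`, the five atoms stand in one ring, and the formal charges are gone.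

Reading across the arrow, we pair the ends: C2 meets C5, and O7 meets C4. Two bonds form, C2-C5 and O7-C4. C2-N8 drops to a single bond, and C5-C4 drops to a single bond. C2, C5, C4 and N8 each keep their groups.

We settle the conventions at the board. For the energies, unless something else is named, barriers are counted from the complex of the two partners and given in electronic energy, in the gas phase, at B3LYP-D3(BJ)/def2-SVP. For the bonds, bond orders are Wiberg bond orders in the IAO basis.

Now we follow the path from the reactant end. The path has a single stage. The pairs to watch are C2 and C5, and O7 and C4. How far apart do these pairs stand near the top of the climb, and what bond orders do they have there? The point at 49% of the stretch of the path in which the bonds change has an electronic energy at B3LYP-D3(BJ)/def2-SVP in the gas phase of 15.5 kcal/mol above the complex of the two partners, with 2.12 Å for C2-C5 (bond order 0.42), 2.14 Å for O7-C4 (0.33). Where does the transition state itself lie on that stretch? The transition state is reached at 51% of the stretch of the path in which the bonds change.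

How high is the barrier? The climb to the saddle point comes out as a barrier of 15.6 kcal/mol at B3LYP-D3(BJ)/def2-SVP in the gas phase, in electronic energy, above the complex of the two partners. Beside it we put a barrier of 19.6 kcal/mol at ωB97M-V/def2-TZVP//B3LYP-D3(BJ)/def2-SVP in the gas phase, in electronic energy, above the complex of the two partners.

And by the bond orders of C2-C5 and O7-C4, where does the transition state stand? The two forming bonds have made 40% of their change in bond order at the transition state, on average: by that measure (under 40% early, over 60% late) it is central; where it lies on the way, in per cent of the stretch, is another measure.

We cross to the far side of the saddle point and look at C2-C5 and O7-C4 once more. The point at 97% of the stretch of the path in which the bonds change has an electronic energy at B3LYP-D3(BJ)/def2-SVP in the gas phase of 10.4 kcal/mol below the complex of the two partners, with 1.61 Å for C2-C5 (bond order 0.93), 1.59 Å for O7-C4 (0.86). From the point at 97% of that stretch the energy has 9.8 kcal/mol yet to fall to the minimum at the product end of the path. The step has a reaction energy of -20.2 kcal/mol at B3LYP-D3(BJ)/def2-SVP in the gas phase, in electronic energy, between the minima at the two ends of the path.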